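Take the reaction as you see it drawn, `C[C:6]#[N+:2][N-:1][C:8](c1ccncc1)=[CH2:7]>>C[C:6]1=[N:2][N:1]=[C:8](c2ccncc2)[CH2:7]1`, and begin with the groups: a methyl group sits on C6, a pyridine ring sits on C8, and C7 is a methylene end with two hydrogens. As drawn, from left to right, this step is a 1,5-electrocyclisation of an N-vinyl nitrile imine.

What is the reactant, then? It is an open chain that runs C6, N2, N1, C8, C7. C6 is joined to N2 by a triple bond, N2 to N1 by a single bond, N1 to C8 by a single bond, and C8 to C7 by a double bond. N2 carries the formal positive charge and N1 the formal negative charge. The pyridine ring is joined to C8 through the carbon opposite its own nitrogen, and that ring nitrogen stands outside the chain.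

Which atoms have to meet? The two ends of the chain, C6 and C7. C6-C7 forms, and it is the one new bond of the step. What happens to the bonds along the chain? C6-N2 drops to a double bond, N1-C8 rises to a double bond, and C8-C7 drops to a single bond. Does any hydrogen change place? No: C7 has its two hydrogens on both sides of the arrow, and the methyl group has its three. The bonds from the chain to the methyl group and to the pyridine ring are the same on both sides as well.

What is new in the product? A five-membered ring of three carbons and two nitrogens, in which C7 is now the ring methylene between C6 and C8, and every atom is formally neutral.

Electronic energies in the gas phase, barriers from the reactant at its lowest located minimum; both levels on geometries from B3LYP-D3(BJ)/def2-SVP. At M06-2X/def2-TZVP this step's barrier is 18.8 kcal/mol, at ωB97M-V/def2-TZVP 14.8 kcal/mol: a move by -4.0 kcal/mol. Eight of ten of the 100 steps of its class computed alike show a move between -5.1 kcal/mol and -3.7 kcal/mol, with a median of -4.1 kcal/mol: this step lies inside that span. What to allow for on a next step of this class computed alike: 1.0 kcal/mol around the barrier at M06-2X/def2-TZVP with the class's median added, as in eight of ten or more of these steps. For this step too the sum came within the allowance: 14.7 kcal/mol, 0.1 kcal/mol from its barrier at ωB97M-V/def2-TZVP; with nothing added the two barriers lie 4.0 kcal/mol apart; this step is itself among the 100 steps counted.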